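In `O=[C:1]=[CH:8]F.O=[C:9]=[CH:4]C(F)(F)F>>O=[C:1]1[C@H:8](F)[C:9](=O)[C@@H:4]1C(F)(F)F`, the bonds to be made are C8-C9 and C1-C4, and no bond is broken.

The step drawn here, read from left to right, is a [2+2] cycloaddition of two ketenes to a cyclobutane-1,3-dione.

What are the two molecules? The ketene `O=[C:1]=[CH:8]F` holds C1 and C8. C1 carries a double bond to oxygen and a double bond to C8, and C8 bears one fluorine and one hydrogen. The ketene `O=[C:9]=[CH:4]C(F)(F)F` is built the same way around C9 and C4. C9 carries a double bond to oxygen and a double bond to C4, and C4 bears one hydrogen and a trifluoromethyl group.

Which atoms pair up? Each new bond joins the carbon that carries oxygen in one ketene to the carbon that carries the substituent in the other. C8, with its fluorine, bonds to C9. C4, with its trifluoromethyl group, bonds to C1. The two carbons that carry oxygen are never joined to each other, and neither are the two substituted carbons.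

What becomes of the double bonds between the carbons? C8-C1 drops to a single bond. C4-C9 drops to a single bond. Both carbon-oxygen double bonds stay as drawn, and the bonds to fluorine and to the trifluoromethyl group are untouched.

What is new in the product? A ring of four carbons has appeared, in which C8 and C4 each link C1 and C9. C1 and C9 are now ketone carbons, and C8 and C4 are stereocentres, each drawn with a defined configuration and each keeping its hydrogen.

The geometries come from B3LYP-D3(BJ)/def2-SVP; the barriers, electronic energies in the gas phase, count from the separated molecules.

At M06-2X/def2-TZVP this step's barrier is 14.5 kcal/mol, at ωB97M-V/def2-TZVP 14.1 kcal/mol: a move by -0.4 kcal/mol.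

Of its class 99 steps are computed alike: for them that move has a median of -0.4 kcal/mol, and eight of ten lie between -1.3 kcal/mol and +0.2 kcal/mol: this step lies inside that span.

The class's median move, -0.4 kcal/mol, is small: what counts on a next step of this class computed alike is the allowance: the barrier at M06-2X/def2-TZVP with the median added came within 0.9 kcal/mol of the barrier at ωB97M-V/def2-TZVP in eight of ten or more of these steps.

For this step too the sum came within the allowance: 14.1 kcal/mol, 0.0 kcal/mol from its barrier at ωB97M-V/def2-TZVP; without the median added the miss is 0.4 kcal/mol; this step is one of the 99 steps counted.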